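Start at the reactant end of the path, where every bond is still as drawn in the two partners. As a synthetic chemist I want the structures on the table ahead of any number, and the reaction as drawn is `CC[C:1]#[N+:4][O-:2].COC[C:7](C)=[CH2:6]>>CC[C:1]1=[N:4][O:2][C@:7](C)(COC)[CH2:6]1`. As drawn, from left to right, this step is a 1,3-dipolar cycloaddition of a nitrile oxide to an alkene.

Take the left side of the arrow atom by atom. One molecule has an ethyl group on C1 and a triple bond from C1 to N4; N4 bears the positive charge, and O2, bonded to N4, bears the negative one. In the other molecule, C7 carries a methyl group and a methoxymethyl group, and a double bond joins C7 to the methylene end, C6. The right side of the arrow holds one molecule with a five-membered ring made of C1, N4, O2, C7 and C6.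

Two bonds form: C1-C6 and O2-C7. C1 and O2 are the two ends of a three-atom chain, C6 and C7 are the two ends of the double bond, so a ring closes. C6-C7 drops to a single bond. C1-N4 is drawn triple on the left and double on the right. In the ring, C7 is bonded to O2, C6, the methyl group and the methoxymethyl group, and C1 keeps its ethyl group.

To put numbers on this I need the ground rules. For the energies, the setting, unless another is named: electronic energy, B3LYP-D3(BJ)/def2-SVP, the gas phase, with a barrier measured from the complex of the two partners. For the bonds, bond orders are Wiberg bond orders in the IAO basis and charges are IAO charges.

Now walk along the path and watch two pairs of atoms: C1 with C6, and O2 with C7. 26% into the stretch of the path in which the bonds change, the electronic energy at B3LYP-D3(BJ)/def2-SVP in the gas phase stands at 14.9 kcal/mol above the complex of the two partners; C1-C6 is 2.25 Å long (bond order 0.24), O2-C7 is 2.42 Å long (0.16).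

Where does the transition state lie? The transition state lies at 29% of the stretch of the path in which the bonds change.

How high is the barrier? The climb comes out as a 15.1 kcal/mol barrier in electronic energy above the complex of the two partners at B3LYP-D3(BJ)/def2-SVP in the gas phase. Beside it stands a 17.7 kcal/mol barrier in electronic energy above the complex of the two partners at ωB97M-V/def2-TZVP//B3LYP-D3(BJ)/def2-SVP in the gas phase.

Is this transition state early or late? Early or late is judged here by the bond orders: on average the two forming bonds have come 25% of their way at the transition state (early under 40%, late over 60%), which makes it early; the place on the way, in per cent of the stretch, is a second measure. The path has a single stage.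

Now look again at C1 with C6 and at O2 with C7. 97% into the stretch of the path in which the bonds change, the electronic energy at B3LYP-D3(BJ)/def2-SVP in the gas phase stands at 27.6 kcal/mol below the complex of the two partners; C1-C6 is 1.54 Å long (bond order 0.98), O2-C7 is 1.66 Å long (0.79). The point at 97% of that stretch is not the path's end: its energy stands 9.3 kcal/mol above the minimum at the product end of the path. For the whole step the calculation gives a reaction energy that comes to -36.9 kcal/mol in electronic energy between the minima at the two ends of the path at B3LYP-D3(BJ)/def2-SVP in the gas phase. On the same geometries the more reliable ωB97M-V/def2-TZVP gives this step a reaction energy of -45.0 kcal/mol.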